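Start with the ring of atoms in which the bonds change, and read it off the reaction as drawn: `FC(F)(F)[C:1]([CH:9]=[CH2:5])=[CH2:8].C/[N:2]=[CH:3]/C1OCCO1>>C[N:2]1[CH2:5][CH:9]=[C:1](C(F)(F)F)[CH2:8][C@H:3]1C1OCCO1`. Which atoms are they? The molecule with the trifluoromethyl group, which stands on C1, brings the chain C8, C1, C9 and C5. The molecule with the nitrogen brings C3 and N2. At the saddle point these six reacting atoms form a ring, and the transition state is exo. As drawn, from left to right, this step is a hetero-Diels-Alder reaction of a diene with a heterodienophile. What must change on the way to the product? C8-C3 forms, and C5-N2 forms. C3-N2 drops to a single bond, C8-C1 drops to a single bond, and C9-C5 drops to a single bond. C1-C9 rises to a double bond.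

Where does the geometry come from? The saddle point and the minima on both sides were optimised at B3LYP-D3(BJ)/def2-SVP, and each further level you meet here is a single point on those geometries. That leaves two open questions for you. How high is the barrier at each level? And what does each level give for the reaction energy?

Energies are given in electronic energy at B3LYP-D3(BJ)/def2-SVP in the gas phase and a barrier is counted from the separated molecules, unless something else is named. For the geometry's own level, the calculation gives a barrier of 10.1 kcal/mol in electronic energy above the separated molecules at B3LYP-D3(BJ)/def2-SVP in the gas phase. The step as a whole comes out with a reaction energy that comes to -40.9 kcal/mol in electronic energy between the separate, relaxed molecules of the two sides at B3LYP-D3(BJ)/def2-SVP in the gas phase.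

Next come M06-2X/6-31G(d) and M06-2X/6-311+G(d,p), one functional with two basis sets. What do you get with the first of the pair? On those geometries the calculation yields a barrier of 13.0 kcal/mol in electronic energy above the separated molecules at M06-2X/6-31G(d)//B3LYP-D3(BJ)/def2-SVP in the gas phase. For the whole step you write down a reaction energy that comes to -45.0 kcal/mol in electronic energy between the separate, relaxed molecules of the two sides at M06-2X/6-31G(d)//B3LYP-D3(BJ)/def2-SVP in the gas phase. With B3LYP-D3(BJ)/def2-SVP as the reference, M06-2X/6-31G(d)//B3LYP-D3(BJ)/def2-SVP gives a barrier, counted from the separated molecules, that is 2.9 kcal/mol higher, in electronic energy in the gas phase.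

And with the other basis set? Here you find a barrier of 15.8 kcal/mol in electronic energy above the separated molecules at M06-2X/6-311+G(d,p)//B3LYP-D3(BJ)/def2-SVP in the gas phase. The two ends of the step stand apart by a reaction energy that comes to -40.8 kcal/mol in electronic energy between the separate, relaxed molecules of the two sides at M06-2X/6-311+G(d,p)//B3LYP-D3(BJ)/def2-SVP in the gas phase. With B3LYP-D3(BJ)/def2-SVP as the reference, M06-2X/6-311+G(d,p)//B3LYP-D3(BJ)/def2-SVP gives a barrier, counted from the separated molecules, that is 5.7 kcal/mol higher, in electronic energy in the gas phase.

Now take another functional, on the same geometries. What comes out is a barrier of 14.3 kcal/mol in electronic energy above the separated molecules at PBE0-D3(BJ)/def2-TZVP//B3LYP-D3(BJ)/def2-SVP in the gas phase. Beside it goes a reaction energy that comes to -42.2 kcal/mol in electronic energy between the separate, relaxed molecules of the two sides at PBE0-D3(BJ)/def2-TZVP//B3LYP-D3(BJ)/def2-SVP in the gas phase. With B3LYP-D3(BJ)/def2-SVP as the reference, PBE0-D3(BJ)/def2-TZVP//B3LYP-D3(BJ)/def2-SVP gives a barrier, counted from the separated molecules, that is 4.2 kcal/mol higher, in electronic energy in the gas phase.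

One level remains on your list. What does it say? The calculation arrives at a barrier of 17.9 kcal/mol in electronic energy above the separated molecules at ωB97X-D/6-311+G(d,p)//B3LYP-D3(BJ)/def2-SVP in the gas phase. For the step as a whole, note a reaction energy that comes to -41.4 kcal/mol in electronic energy between the separate, relaxed molecules of the two sides at ωB97X-D/6-311+G(d,p)//B3LYP-D3(BJ)/def2-SVP in the gas phase. With B3LYP-D3(BJ)/def2-SVP as the reference, ωB97X-D/6-311+G(d,p)//B3LYP-D3(BJ)/def2-SVP gives a barrier, counted from the separated molecules, that is 7.8 kcal/mol higher, in electronic energy in the gas phase.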